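The question is what barrier and what transition state belong to the step `COCC(=O)[N:2]=[S@:4](C)[CH2:5][CH:8]=[C:3](C)C>>COCC(=O)[N:2]([S:4]C)[C:3](C)(C)[CH:8]=[CH2:5]`. The forecaster saw the structures, the bonds that change, the level and the medium, and it saw no number of the calculation. The step drawn here, read from left to right, is a [2,3] rearrangement of an allyl sulfilimine to an N-allyl sulfenamide.

The drawn structures give the starting point. On the left, N2 carries the acyl group and is doubly bonded to S4. S4 carries a methyl group and the allylic carbon C5. C5 is joined to C8, C8 is doubly bonded to C3, and C3 carries two methyl groups. On the right, N2 is bonded to S4 and to C3, and C8 and C5 make up a terminal alkene. C3-N2 forms and C5-S4 breaks. C8-C5 rises to a double bond, and C3-C8 and N2-S4 each drop to a single bond.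

The forecaster pictured the nitrogen lone pair swinging onto C3 in a single cyclic transition state. It reasoned that the acyl group on N2 would weaken the nitrogen as a nucleophile and push the barrier up. It judged that the two methyl groups on C3 would stabilise a partial positive charge on that carbon. The forecaster argued that a unimolecular step should pay a small entropic penalty. It inferred one barrier figure from these opposing effects. For the breaking bond, the forecaster reasoned that a sulfur-carbon bond would be long to begin with, so C5-S4 should end up strongly stretched. It expected the two methyl groups to keep the forming C3-N2 contact long as well. The forecaster assumed that the two changing bonds would have come about equally far. It concluded that the transition state should be central on the path.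

Now for the calculation, starting with the energies. Unless something else is named, barriers are counted from the minimum at the reactant end of the path and given in free energy (harmonic, 1 M), in the gas phase, at ωB97M-V/def2-TZVP//B3LYP-D3(BJ)/def2-SVP. For the whole step the computed balance is a -18.5 kcal/mol reaction energy at ωB97M-V/def2-TZVP//B3LYP-D3(BJ)/def2-SVP in the gas phase, in free energy (harmonic, 1 M), between the minima at the two ends of the path. The climb to the transition state comes out as a 17.2 kcal/mol barrier at ωB97M-V/def2-TZVP//B3LYP-D3(BJ)/def2-SVP in the gas phase, in free energy (harmonic, 1 M), above the minimum at the reactant end of the path. The blind forecast of 21.0 kcal/mol for the barrier in free energy (harmonic, 1 M) above the minimum at the reactant end of the path at ωB97M-V/def2-TZVP//B3LYP-D3(BJ)/def2-SVP in the gas phase came out 3.8 kcal/mol too high.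

The geometry comes next, beginning with the forming bond. The product has C3-N2 measuring 1.51 Å at the product end of the path, and the optimised saddle point has C3-N2 measuring 2.40 Å at the transition state. The forecast of 2.20 Å for C3-N2 came out 0.20 Å too short.

The breaking bond is the second distance to read, with C5-S4 measuring 1.87 Å at the reactant end of the path and C5-S4 measuring 2.40 Å at the transition state. The forecast of 2.35 Å for C5-S4 came out 0.05 Å too short, which counts as a hit.

The motion across the saddle point is a single imaginary frequency of 160i cm-1. C3-N2 makes up 45% of the stretching of the two forming and breaking bonds in the imaginary mode, and C5-S4 makes up 55% of the stretching of the two forming and breaking bonds in the imaginary mode.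

What remains is the electronic look of this structure. Charges are IAO charges and bond orders are Wiberg bond orders in the IAO basis, at B3LYP-D3(BJ)/def2-SVP. Sulfur carries 0.86 e on S4 at the reactant end of the path and 0.58 e on S4 at the transition state. Nitrogen carries -0.69 e on N2 at the reactant end of the path and -0.58 e on N2 at the transition state.

The saddle point has C3-N2 with a bond order of 0.20 and C5-S4 with a bond order of 0.40. Within the allyl unit it has C8-C5 with a bond order of 1.43 and C3-C8 with a bond order of 1.47.

How far each bond has come can now be stated. C3-N2 has made 21% of its change in bond order, and C5-S4 has made 54% of its change in bond order. At the transition state, C5-S4 is further along than C3-N2, and the calculation assigns a synchronicity of 0.56 at the transition state. By bond order, the two bonds have advanced less equally than the forecaster assumed. The two forming and breaking bonds have made 37% of their change in bond order on average at the transition state. The blind forecast that the transition state would be central does not hold: the transition state is early.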